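The bond to be made in `CCC/[C:9]([CH-:3][N+:5]#[C:4]C)=[N:8]\C>>CCC[c:9]1[cH:3][n:5][c:4](C)[n:8]1C` is C4-N8, and the drawing breaks no bond outright.

As drawn, from left to right, this step is a ring closure of a C-imidoyl nitrile ylide to an imidazole.

What is the molecule on the left? It is an open chain with C3 at its middle, carrying one hydrogen and a formal negative charge. On one side, C3 is joined to N5, which bears a formal positive charge and is triple-bonded to C4. On the other side, C3 is joined to C9, which is double-bonded to N8.

What sits at the ends of this chain? C4 carries a methyl group, and N8 carries a methyl group as well. C9, next to N8, carries a propyl group.

What is the molecule on the right? It is a neutral five-membered ring of three carbons and two nitrogens, with no formal charge on any atom.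

What becomes of the other bonds of the chain, with the ring written in alternating single and double bonds? C3-C9 rises to a double bond, and C9-N8 drops to a single bond. C4-N5, triple on the left, is double on the right. N8 now has three carbon neighbours: C4, C9 and the carbon of its methyl group.

All energies are electronic energies in the gas phase; one set of geometries, optimised at B3LYP-D3(BJ)/def2-SVP, serves both levels; a reaction energy is the difference between the reactant and the product, each at its lowest located minimum. This step's reaction energy is -61.4 kcal/mol at B3LYP-D3(BJ)/def2-SVP and -58.0 kcal/mol at B3LYP-D3(BJ)/def2-TZVP, a shift of +3.4 kcal/mol. Among the 43 steps counted for this class, shifts run from +2.6 kcal/mol to +3.6 kcal/mol in eight cases of ten, with a median of +3.0 kcal/mol; this step is among those counted and lies inside that span. For a further step of this class, add 3.0 kcal/mol to the value at B3LYP-D3(BJ)/def2-SVP, and the result estimates its reaction energy at B3LYP-D3(BJ)/def2-TZVP, usually to within 0.6 kcal/mol, that span's farthest reach from its median; that margin is on the change of level alone. On this step: -61.4 kcal/mol plus 3.0 kcal/mol gives -58.4 kcal/mol; at B3LYP-D3(BJ)/def2-TZVP the calculation gives -58.0 kcal/mol, 0.4 kcal/mol away, inside the margin.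

How often such an estimate holds was counted on some computed cases of the class; for further cases it may hold less often.

On the same geometries the more reliable ωB97M-V/def2-TZVP gives this step a reaction energy of -68.0 kcal/mol.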